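I start with what is on the page. Here is the step: `c1ccc(-c2c[c:7]([O:8][CH2:2][CH:5]=[CH2:1])[cH:11][cH:10][cH:4]2)nc1>>C1=C(c2ccccn2)[CH:4]=[CH:10][C@@H:11]([CH2:1][CH:5]=[CH2:2])[C:7]1=[O:8]`.

I read the reactant end. O8 sits on ring carbon C7 and carries the allyl chain. C2 is the methylene end bound to O8, C5 is the middle carbon, and C1 is the terminal methylene. C11 is the ring CH next to C7, and it bears only hydrogen. C10 and C4 continue the ring from C11. The pyridine ring stands on the ring carbon next to C4, bound through the carbon beside its nitrogen. Both rings have six members.

Now the product end. C7 holds O8 as a ketone. C11 carries a hydrogen and the chain, and that chain is bound through C1. C5 and C2 make the terminal alkene.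

I list the changes as drawn. C11-C1 forms. O8-C2 breaks. C7-O8 rises to a double bond. C2-C5 rises to a double bond. C5-C1 drops to a single bond. C11-C7 and C11-C10 drop to single bonds. C10-C4 gains double-bond character.

The step drawn here, read from left to right, is a Claisen-type [3,3]-sigmatropic rearrangement of an allyl vinyl or allyl aryl ether, sulfide or amine.

I fix my terms now. Unless something else is named, an energy here is an electronic energy at B3LYP-D3(BJ)/def2-SVP in the gas phase and a barrier is counted from the minimum at the reactant end of the path. Bond orders are Wiberg bond orders in the IAO basis.

I begin the path with C11-C1 and O8-C2. 3% of the way along the stretch of the path in which the bonds change, the electronic energy at B3LYP-D3(BJ)/def2-SVP in the gas phase lies 12.7 kcal/mol above the minimum at the reactant end of the path; C11-C1 measures 2.61 Å (bond order 0.04), O8-C2 measures 1.49 Å (0.88).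

How high is the climb? The climb comes out as a barrier of 33.9 kcal/mol above the minimum at the reactant end of the path, in electronic energy at B3LYP-D3(BJ)/def2-SVP in the gas phase. Beside it stands a barrier of 39.7 kcal/mol above the minimum at the reactant end of the path, in electronic energy at ωB97M-V/def2-TZVP//B3LYP-D3(BJ)/def2-SVP in the gas phase.

Where does the transition state lie? 54% of the stretch of the path in which the bonds change lies before the transition state. Judged by how far the bond changes have come at the transition state, 54% on average (under 40% early, over 60% late), the transition state is central; the per cent of the stretch says where it lies on the way, which is another measure. The calculation has a chair at the saddle point: six of the labelled atoms form the ring, and a bond that changes lies outside it.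

Do C11-C1 and O8-C2 change together or one after the other? Along the path C11-C1 lags behind O8-C2. The path runs in one stage.

Which of the two has come further at the transition state? At the transition state, O8-C2 is further along than C11-C1.

I look at C11-C1 and O8-C2 once more. 96% of the way along the stretch of the path in which the bonds change, the electronic energy at B3LYP-D3(BJ)/def2-SVP in the gas phase lies 19.8 kcal/mol above the minimum at the reactant end of the path; C11-C1 measures 1.67 Å (bond order 0.86), O8-C2 measures 2.47 Å (0.05).

The path goes on beyond the point at 96% of that stretch: the energy there is still 8.4 kcal/mol above the minimum at the product end of the path. The step has a reaction energy that comes to 11.4 kcal/mol between the minima at the two ends of the path, in electronic energy at B3LYP-D3(BJ)/def2-SVP in the gas phase.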